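Three substituents flank the reacting atoms in `C/[C:7](=[N:5]\c1ccccc1)[N-:3][N+:8]#[C:4]c1ccncc1>>C[c:7]1[n:5](-c2ccccc2)[c:4](-c2ccncc2)[n:8][n:3]1`. C4 carries a pyridine ring, attached through the ring position opposite its nitrogen; N5 carries a phenyl ring; and C7, the neighbour of N5, carries a methyl group. On the left, N8 bears a formal positive charge and its neighbour N3 a formal negative charge, and N8 is joined to C4 by a triple bond. C4-N5 is the one bond drawn as forming. The product holds a five-membered ring of three nitrogen atoms and two carbon atoms. The step drawn here, read from left to right, is a ring closure of an N-imidoyl nitrile imine to a 4H-1,2,4-triazole.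

How high is the barrier of this step? How far does the number move from one kind of energy to the next? And how far does it move when other levels of theory are applied to the same geometries?

The setting, unless another is named: electronic energy, ωB97M-V/def2-TZVP//B3LYP-D3(BJ)/def2-SVP, the gas phase, with a barrier measured from the minimum at the reactant end of the path. The calculation finds a 3.3 kcal/mol barrier at ωB97M-V/def2-TZVP//B3LYP-D3(BJ)/def2-SVP in the gas phase, in electronic energy, above the minimum at the reactant end of the path. With zero-point energy included, the step has a 2.9 kcal/mol barrier at ωB97M-V/def2-TZVP//B3LYP-D3(BJ)/def2-SVP in the gas phase, in electronic energy with zero-point energy, above the minimum at the reactant end of the path. Enthalpy gives a 2.3 kcal/mol barrier at ωB97M-V/def2-TZVP//B3LYP-D3(BJ)/def2-SVP in the gas phase, in enthalpy, above the minimum at the reactant end of the path. Harmonic free energy gives a 4.2 kcal/mol barrier at ωB97M-V/def2-TZVP//B3LYP-D3(BJ)/def2-SVP in the gas phase, in free energy (harmonic, 1 atm), above the minimum at the reactant end of the path. Seen at the level of the geometries, the barrier, counted from the minimum at the reactant end of the path, moves by 0.9 kcal/mol when free energy (harmonic, 1 atm) takes the place of electronic energy at B3LYP-D3(BJ)/def2-SVP in the gas phase: the two values count as about the same.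

The treatment of low modes after Grimme gives each vibration an entropy between that of a harmonic oscillator and that of a free rotor, the closer to the rotor the softer the vibration, while zero-point energy and enthalpy stay harmonic. This treatment gives a 3.7 kcal/mol barrier at ωB97M-V/def2-TZVP//B3LYP-D3(BJ)/def2-SVP in the gas phase, in free energy (low modes after Grimme, 1 atm), above the minimum at the reactant end of the path. For the same treatment at the level of the geometries, the barrier, counted from the minimum at the reactant end of the path, moves by 0.4 kcal/mol when free energy (low modes after Grimme, 1 atm) takes the place of electronic energy at B3LYP-D3(BJ)/def2-SVP in the gas phase: the two values count as about the same. The remaining variable is the standard state. Harmonic free energy then gives a 4.2 kcal/mol barrier at ωB97M-V/def2-TZVP//B3LYP-D3(BJ)/def2-SVP in the gas phase, in free energy (harmonic, 1 M), above the minimum at the reactant end of the path. The low-mode treatment gives a 3.7 kcal/mol barrier at ωB97M-V/def2-TZVP//B3LYP-D3(BJ)/def2-SVP in the gas phase, in free energy (low modes after Grimme, 1 M), above the minimum at the reactant end of the path.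

The structures stay fixed for the next comparison, and only the level of theory varies. On the geometries optimised at B3LYP-D3(BJ)/def2-SVP, the saddle point's and those of the minima on both sides, the barrier in electronic energy above the minimum at the reactant end of the path in the gas phase comes to 4.0 kcal/mol at B3LYP-D3(BJ)/def2-SVP, 5.1 kcal/mol at B3LYP/6-31G(d), 4.0 kcal/mol at B3LYP-D3(BJ)/def2-TZVP, 4.6 kcal/mol at M06-2X/6-31G(d) and 3.3 kcal/mol at ωB97M-V/def2-TZVP. Each of these values can also be set against the level of the geometries. From B3LYP-D3(BJ)/def2-SVP to B3LYP-D3(BJ)/def2-TZVP//B3LYP-D3(BJ)/def2-SVP the barrier, counted from the minimum at the reactant end of the path, moves by 0.0 kcal/mol: the two values count as about the same; both barriers are in electronic energy in the gas phase. The second comparison stays on the same structures: with B3LYP-D3(BJ)/def2-SVP as the reference, M06-2X/6-31G(d)//B3LYP-D3(BJ)/def2-SVP moves the barrier, counted from the minimum at the reactant end of the path, by no more than 0.6 kcal/mol, in electronic energy in the gas phase: the two values count as about the same.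

What remains is where the step leads, the triazole `Cc1nnc(-c2ccncc2)n1-c1ccccc1`. The path ends with a reaction energy of -52.2 kcal/mol at B3LYP-D3(BJ)/def2-SVP in the gas phase, in electronic energy, between the minima at the two ends of the path. The step has a reaction energy of -60.8 kcal/mol at ωB97M-V/def2-TZVP//B3LYP-D3(BJ)/def2-SVP in the gas phase, in electronic energy, between the minima at the two ends of the path.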